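Question: in the step `COC(=O)C[N:6]=[N+:9]=[N-:3].c1coc([C:2]#[CH:4])n1>>COC(=O)C[n:6]1[n:9][n:3][c:2](-c2ncco2)[cH:4]1`, what are the two molecules, and which bonds change between which labelled atoms?

The ring in which the bonds change holds five reacting atoms at the saddle point: N6, N9, N3, C2 and C4. As drawn, from left to right, this step is a 1,3-dipolar cycloaddition of an azide to an alkyne.

The azide is `COC(=O)C[N:6]=[N+:9]=[N-:3]`. Its three nitrogens stand in a chain, N6 joined to N9 and N9 joined to N3, with a formal positive charge on N9 and a formal negative charge on N3. N6 is the substituted end of that chain: it bears a methylene carbon, and that carbon bears the methyl ester group. N3 is the free end. The alkyne is `[CH:4]#[C:2]c1ncco1`. Its triple bond C4-C2 stands at the end of the molecule: C4 bears a hydrogen, and C2 bears an oxazole ring, joined through the ring carbon that lies between the ring oxygen and the ring nitrogen.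

Two bonds form: N6-C4 joins the substituted end of the azide to the hydrogen-bearing alkyne carbon, and N3-C2 joins the free end of the azide to the oxazole-bearing carbon. N6-N9, N9-N3 and C4-C2, drawn as two double bonds and a triple bond in the reactants, are ring bonds of the product, `COC(=O)C[n:6]1[cH:4][c:2](-c2ncco2)[n:3][n:9]1`, whose new triazole ring is drawn aromatic and carries no formal charge. In that ring N6 bears the methylene carbon, C2 bears the oxazole ring and C4 bears the hydrogen.

The two barriers are taken from the separated molecules; one level serves throughout, B3LYP-D3(BJ)/def2-SVP in the gas phase, for geometries and harmonic frequencies too; in this class two molecules meet at the saddle point. Zero-point energy is what a molecule's vibrations keep at absolute zero; a barrier takes in its change from starting point to saddle point. A correction of +0.8 kcal/mol leads from this step's barrier of 13.3 kcal/mol in electronic energy to 14.1 kcal/mol with zero-point energy. Four in five of 177 counted steps of the class show a correction from +0.5 kcal/mol to +0.9 kcal/mol, median +0.7 kcal/mol; this step's correction lies inside that range. To estimate a further step of this class, add 0.7 kcal/mol to its electronic barrier and expect to be within 0.2 kcal/mol, as for at least four in five counted steps. Here: 13.3 kcal/mol plus 0.7 kcal/mol makes 14.0 kcal/mol, against 14.1 kcal/mol computed: 0.1 kcal/mol apart, inside the margin.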